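A: The first thought on seeing `C[N+:1](C)([C@@H:6](c1ccccc1)[CH:2]=[CH2:4])[O-:5]>>C[N:1](C)[O:5][CH2:4]/[CH:2]=[CH:6]\c1ccccc1`: the forecaster reasoned that everything should happen in one cyclic shift, through a single transition state with no intermediate.

B: Take me through the drawing.

A: N1 carries two methyl groups, the oxide oxygen O5 and the benzylic carbon C6. C6 bears a phenyl ring and a vinyl group made of C2 and C4, with C4 at the terminal end. N1 has a formal positive charge and O5 a formal negative one. As drawn, from left to right, this step is a [2,3]-Meisenheimer rearrangement of an allylic amine oxide.

B: Which bonds change?

A: C4-O5 forms and C6-N1 breaks. C2-C6 rises to a double bond and C4-C2 drops to a single bond. In the product the phenyl ring stands on that new double bond, and the nitrogen has lost its formal charge.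

B: What went into the estimate of the climb?

A: The forecaster reasoned that the phenyl ring would stabilise the partial positive or radical-like character developing at C6 as the bond to N1 loosened. It thought that conjugation of that ring with the new double bond would pull the equilibrium toward the product. It argued that the two methyl groups would make the nitrogen a good leaving partner. The forecaster assumed that the charge-separated reactant would already sit high in energy. It reasoned that neutralisation would be rewarded at the transition state. It concluded that all of this should ease the climb, and it put down one figure for the barrier.

B: And the two bonds at the saddle point?

A: The forecaster expected C4-O5 to be the tighter of the two, with a small oxygen reaching an open terminal carbon. It expected C6-N1 to be the longer one, with benzylic stabilisation helping the stretch.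

B: What about the position along the path?

A: The forecaster judged the reaction strongly downhill. It pictured a breaking bond only moderately stretched and a forming bond still long, and it concluded that the transition state would be central.

B: Then on to the calculation. What is the footing for its energies?

A: The setting, unless another is named: free energy (harmonic, 1 atm), ωB97M-V/def2-TZVP//B3LYP-D3(BJ)/def2-SVP, the gas phase, with a barrier measured from the minimum at the reactant end of the path.

B: How far apart do the two ends of the path lie?

A: The calculation arrives at a reaction energy of -16.9 kcal/mol at ωB97M-V/def2-TZVP//B3LYP-D3(BJ)/def2-SVP in the gas phase, in free energy (harmonic, 1 atm), between the minima at the two ends of the path.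

B: And the climb?

A: With the saddle point and the minima on both sides kept as optimised at B3LYP-D3(BJ)/def2-SVP, the barrier in free energy (harmonic, 1 atm) above the minimum at the reactant end of the path in the gas phase comes to 8.0 kcal/mol at B3LYP-D3(BJ)/def2-SVP, 8.7 kcal/mol at B3LYP-D3(BJ)/def2-TZVP, 12.2 kcal/mol at PBE0-D3(BJ)/def2-TZVP, 16.5 kcal/mol at ωB97X-D/6-311+G(d,p) and 19.2 kcal/mol at ωB97M-V/def2-TZVP. The blind forecast of 20.0 kcal/mol for the barrier in free energy (harmonic, 1 atm) above the minimum at the reactant end of the path at ωB97M-V/def2-TZVP//B3LYP-D3(BJ)/def2-SVP in the gas phase turned out 0.8 kcal/mol too high, which counts as a hit.

B: What kind of saddle point is it?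

A: The optimised structure has a single imaginary frequency of 61i cm-1. Of the stretching of the two forming and breaking bonds in the imaginary mode, C4-O5 makes up 45%.

B: Take the carbon-oxygen bond.

A: The product has C4-O5 measuring 1.43 Å at the product end of the path. The saddle point has C4-O5 measuring 2.54 Å at the transition state. The forecast of 2.05 Å for C4-O5 turned out 0.49 Å too short.

B: Now the carbon-nitrogen bond.

A: The reactant has C6-N1 measuring 1.55 Å at the reactant end of the path. The saddle point has C6-N1 measuring 2.12 Å at the transition state. The forecast of 2.20 Å for C6-N1 turned out 0.08 Å too long, which counts as a hit. But the guess that C6-N1 would be the longer of the two bonds does not hold.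

B: What do the bond orders say there?

A: The bond orders are of Wiberg's kind, in the IAO basis and the charges are IAO charges, at B3LYP-D3(BJ)/def2-SVP. The saddle point shows a bond order of 0.14 for C4-O5 at the transition state and a bond order of 0.39 for C6-N1. Within the allyl unit it shows a bond order of 1.21 for C2-C6 and a bond order of 1.76 for C4-C2.

B: And the oxygen's charge?

A: The oxygen carries -0.71 e on O5 at the reactant end of the path, set against -0.49 e on O5 at the transition state.

B: Where does that leave the saddle point on the path?

A: C4-O5 has made 13% of its change in bond order, and C6-N1 has made 55% of its change in bond order. On average the two forming and breaking bonds stand at 34% of their change in bond order. C6-N1 is further along than C4-O5 at the transition state. The blind forecast that the transition state would be central does not hold: this is an early transition state.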